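`COC(OC)S[C:2]([O:5][CH2:1][CH:6]=[CH2:4])=[S:7]`

The ring in which the bonds change has six atoms, O5, C1, C6, C4, S7 and C2, and it can be traced in the reaction as drawn: `COC(OC)S[C:2]([O:5][CH2:1][CH:6]=[CH2:4])=[S:7]>>COC(OC)S[C:2](=[O:5])[S:7][CH2:4][CH:6]=[CH2:1]`.

As drawn, from left to right, this step is a [3,3] rearrangement of an O-allylic thiono compound to the S-allylic thiolo compound, drawn as one step.

What is each molecule? The left side is a dithiocarbonate with its allyl group bound through oxygen: O5 bridges C2 and the methylene end C1, and S7 is a thiocarbonyl sulfur, joined to C2 by a double bond. The right side is a dithiocarbonate with its allyl group bound through sulfur: S7 bridges C2 and the methylene end C4, and O5 is a carbonyl oxygen.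

Which bond is new on the product side? S7-C4 forms, between the sulfur and the terminal alkene carbon of the reactant.

Which bond is gone? O5-C1 breaks, and the allyl chain is parted from oxygen.

What becomes of the bonds in between? C2-O5 rises to a double bond, and S7-C2 drops to a single bond. In the chain, C1-C6 rises to a double bond, and C6-C4 drops to a single bond.

What sits at the reacting atoms beyond these bonds? C1 and C4 each carry two hydrogens, and C6 carries one; the allyl chain bears no substituent. The remaining bond of C2 goes to a second sulfur, and that sulfur bears a carbon with two methoxy groups and one hydrogen.

The class is one in which one molecule becomes another; a reaction energy here is the product side's energy less the reactant side's, taken between the reactant and the product, each at its lowest located minimum; geometries, harmonic frequencies and energies are all computed at B3LYP-D3(BJ)/def2-SVP in the gas phase; each species counts as an ideal gas at 1 atm, 298.15 K.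

In electronic energy the reaction energy is -12.7 kcal/mol, in free energy -13.7 kcal/mol: this step's correction comes to -1.0 kcal/mol.

-0.3 kcal/mol is the entropy term by itself: with the count of molecules unchanged, translation carries over and rotation nearly so; the remaining -0.7 kcal/mol of the correction comes from zero-point energy and thermal enthalpy.

For the 14,077 computed steps of whatever class in which one molecule becomes another, the largest with 26 non-hydrogen atoms, the corrections centre on a median of 0.0 kcal/mol, with four in five between -1.7 kcal/mol and +2.8 kcal/mol; so a step of no known class is estimated by its electronic reaction energy unchanged, with 2.8 kcal/mol as the margin.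

In this class by itself 344 steps are counted: a median correction of -1.0 kcal/mol, with four in five from -1.8 kcal/mol to -0.2 kcal/mol; this step's own correction lies inside that range.

Knowing the class sharpens the estimate: take 1.0 kcal/mol off the electronic reaction energy of a further step to reach the one in free energy, margin 0.8 kcal/mol, as far as that range reaches from the median; the two margins come from how far the corrections scatter; the error of the level itself is in neither.

On this step the coarser rule adds nothing: -12.7 kcal/mol against -13.7 kcal/mol computed, 1.0 kcal/mol apart, inside the coarser rule's margin of 2.8 kcal/mol.

With the class's median, -12.7 kcal/mol less 1.0 kcal/mol, the estimate for this step, -13.7 kcal/mol, meets the computed value to the tenth; of the two the class's rule lands nearer.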